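`N#C[C@H]1[C@H](Cl)[C@H:7]2[C:3](=O)[O:4][C@@H:6]1[CH:8]=[CH:9]2`

The bonds to look at, C7-C3 and C6-O4, stand in the reaction as drawn, `N#C[C@H]1[C@H](Cl)[C@H:7]2[C:3](=O)[O:4][C@@H:6]1[CH:8]=[CH:9]2>>O=[C:3]=[O:4].N#C[C@H]1[C@H](Cl)[CH:7]=[CH:9][CH:8]=[CH:6]1`. The step drawn here, read from left to right, is a retro-Diels-Alder loss of carbon dioxide from the bicyclic adduct of a 2-pyrone and an alkene.

The left side is one molecule, `N#C[C@H]1[C@H](Cl)[C@@H:7]2[CH:9]=[CH:8][C@H:6]1[O:4][C:3]2=O`. Its carbons C7 and C6 are the two bridgeheads, each with one hydrogen, and three bridges run between them. One bridge is the lactone link: C3 carries a carbonyl oxygen and is bonded to C7, and O4 is bonded to C6. The second bridge is the double bond between C8 and C9, with C9 on C7 and C8 on C6. The third bridge is a pair of saturated carbons: the one bonded to C7 carries a chlorine, and the one bonded to C6 carries a cyano group. The right side holds two molecules. One is `O=[C:3]=[O:4]`, built from C3, O4 and the carbonyl oxygen. The other is `N#C[C@@H]1[CH:6]=[CH:8][CH:9]=[CH:7][C@H]1Cl`, a carbon ring running C7, C9, C8, C6, then the cyano-bearing carbon and the chlorine-bearing carbon. C7-C3 breaks and C6-O4 breaks. No new bond links atoms that were apart on the left side. C7-C9 rises to a double bond, C8-C6 rises to a double bond, C9-C8 drops to a single bond, and O4-C3 rises to a double bond.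

The geometries come from B3LYP-D3(BJ)/def2-SVP and stay the same at both levels; reaction energies are differences between the separate, relaxed molecules of the two sides; the energies are electronic, in the gas phase. This step's reaction energy reads -6.7 kcal/mol at B3LYP-D3(BJ)/def2-SVP and -13.3 kcal/mol at B3LYP-D3(BJ)/def2-TZVP: a shift of -6.6 kcal/mol. For this class (384 counted steps), the shift has a median of -6.7 kcal/mol, eight of ten from -7.5 kcal/mol to -6.2 kcal/mol; this step, one of those counted, lies inside that span. For a further step of this class, its reaction energy at B3LYP-D3(BJ)/def2-SVP less 6.7 kcal/mol stands for the one at B3LYP-D3(BJ)/def2-TZVP, usually to within 0.8 kcal/mol (how far that span reaches from its median); the margin tells how well the one level can stand in for the other in this class, not how accurate either is. On this step: -6.7 kcal/mol less 6.7 kcal/mol gives -13.4 kcal/mol, where B3LYP-D3(BJ)/def2-TZVP gives -13.3 kcal/mol, 0.1 kcal/mol away, inside the margin.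

How often such an estimate holds was counted on some computed cases of the class; for further cases it may hold less often.

This step's reaction energy is better taken from ωB97M-V/def2-TZVP, which on the same geometries gives -5.0 kcal/mol.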